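`C/[N:8]=[N+:9](\C)[N-:5]C(=O)C(F)(F)F.C[C:7]#[CH:6]>>C[N:8]1[N:9](C)[N:5](C(=O)C(F)(F)F)[C:7](C)=[CH:6]1`

`C/[N:8]=[N+:9](\C)[N-:5]C1CC1.C[C:7]#[CH:6]>>C[N:8]1[N:9](C)[N:5](C2CC2)[C:7](C)=[CH:6]1`

The two reactions shown share their class: either one, taken from left to right as drawn, is a 1,3-dipolar cycloaddition of an azimine to an alkyne.

One change separates the two structures: the group on N5 is trifluoroacetyl in the trifluoroacetyl member and cyclopropyl in the cyclopropyl member. Left-hand side, both members: two separate molecules. One is the azimine, an open chain of N8, N9 and N5, with a methyl group on N8, a methyl group on N9, a double bond between N8 and N9, a formal plus charge on N9 and a formal minus charge on N5. The other is the alkyne, with a triple bond between C6 and C7, a methyl group on C7 and a hydrogen on C6. Right-hand side: one molecule, a ring of five atoms running N8, N9, N5, C7, C6, with no formal charges. Two bonds form, the same in both members: N8-C6 and N5-C7. N8-N9 drops to a single bond, and C6-C7 is a double bond on the right. No pair of bonded atoms ends up unbonded. The changed group sits directly on N5, an atom whose bonds change, on both sides: on the chain end at left, on the ring atom bonded to C7 and N9 at right. In the trifluoroacetyl member N5 carries a carbonyl carbon, which bears the trifluoromethyl group; in the cyclopropyl member it carries a carbon of a three-membered ring.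

What is compared throughout is the electronic reaction energy in the gas phase; structures are not part of the comparison: reactants and products are those optimised at B3LYP-D3(BJ)/def2-SVP for both levels; reaction energies are ranked with their signs, the more negative being the lower, and not ranked at 1.0 kcal/mol or less apart; a reaction energy is, for both members, the difference between the separate, relaxed molecules of the two sides, left-hand side subtracted from right-hand side. For the reaction energy at B3LYP-D3(BJ)/def2-SVP the calculation returns -64.5 kcal/mol for the trifluoroacetyl member and -54.8 kcal/mol for the cyclopropyl member, so that the trifluoroacetyl member lies 9.7 kcal/mol lower. The trifluoroacetyl member has a reaction energy of -53.3 kcal/mol at B3LYP-D3(BJ)/def2-TZVP, the cyclopropyl member one of -46.8 kcal/mol: the trifluoroacetyl member is lower in reaction energy by 6.5 kcal/mol. The difference, the cyclopropyl member's reaction energy less the trifluoroacetyl member's, is itself a reaction energy: that of a formal exchange, the cyclopropyl member's reaction run forwards and the trifluoroacetyl member's run backwards. Between B3LYP-D3(BJ)/def2-SVP and B3LYP-D3(BJ)/def2-TZVP the shifts in reaction energy are +11.2 kcal/mol for the trifluoroacetyl member, +8.0 kcal/mol for the cyclopropyl member; with its sign, the difference is +9.7 kcal/mol before and +6.5 kcal/mol after the change, 3.2 kcal/mol apart. For 570 pairs from 377 reactions of the class, one reaction energy shifts by 9.5 kcal/mol and a pair's difference by 1.1 kcal/mol (median sizes); in eight pairs out of ten the difference changes by 1.8 kcal/mol at most; a lower member can be named at B3LYP-D3(BJ)/def2-SVP in 447 pairs: at B3LYP-D3(BJ)/def2-TZVP the same member is lower in 411, the other in none, and the call is too close in 36; this pair is part of that count. For one more pair from the class, carry the difference at B3LYP-D3(BJ)/def2-SVP over unchanged; eight times out of ten the difference at B3LYP-D3(BJ)/def2-TZVP lies within 1.8 kcal/mol of that; of the 447 ranked pairs the ranking survives in 411; the 1.1 kcal/mol of a difference compares with 9.5 kcal/mol for a reaction energy on its own: at least double; the accuracy of either level is not what these counts test. The rule, applied to this pair, misses by 3.2 kcal/mol, outside the 1.8 kcal/mol allowed; at B3LYP-D3(BJ)/def2-SVP as at B3LYP-D3(BJ)/def2-TZVP, the lower reaction energy belongs to the trifluoroacetyl member.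

How often such an estimate holds was counted on some computed cases of the class; for further cases it may hold less often.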